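The bonds to be made and broken carry the atom labels of this reaction: `CCO[C:5]1=[CH:2][C@@H:3](c2ccccc2)[N:1]=[N:9][CH2:6]1>>CCO[C:5](/[CH:2]=[CH:3]\c1ccccc1)=[CH2:6].[N:1]#[N:9]`. The step drawn here, read from left to right, is a retro-Diels-Alder loss of dinitrogen from a 3,6-dihydropyridazine to a diene. C3-N1 and C6-N9 are the two bonds that break. No pair of atoms that stands apart in the reactant is joined on the product side, and what is new there lies in the order of bonds already present. C2-C5 drops to a single bond, while C3-C2 and C5-C6 each rise to a double bond. N9-N1, a double bond in the reactant, rises to the triple bond of dinitrogen.

The reactant is one six-membered ring of four carbons and two adjacent nitrogens, with an ethoxy group and a phenyl group as its substituents. C3 bears the phenyl group and one hydrogen, and it is the stereocentre of the molecule. C5 bears the ethoxy group through its oxygen, C2 bears one hydrogen, and C6 is a methylene group joined to N9.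

The product side has two molecules. One is dinitrogen, made up of N1 and N9. The other is an open-chain diene whose four-carbon backbone runs C6, C5, C2, C3. C6 is now its methylene end, and C3 is a stereocentre no longer. As drawn, the C3-C2 double bond has C5 and the phenyl group cis to each other.

One set of geometries, optimised at B3LYP-D3(BJ)/def2-SVP, serves both levels; all energies are electronic energies in the gas phase; by reaction energy is meant the difference between the separate, relaxed molecules of the two sides. From B3LYP-D3(BJ)/def2-SVP to ωB97M-V/def2-TZVP this step's reaction energy goes from -32.4 kcal/mol to -35.9 kcal/mol: the reaction energy shifts by -3.5 kcal/mol. For this class (345 counted steps), the same change of level shifts the reaction energy by -5.0 kcal/mol in the median, by -6.5 kcal/mol to -3.4 kcal/mol in eight of ten; this step is among those counted and lies inside that span. On a further step of the class, the estimate of the reaction energy at ωB97M-V/def2-TZVP is the value at B3LYP-D3(BJ)/def2-SVP less 5.0 kcal/mol, allowing 1.6 kcal/mol, as far as that span reaches from the median; the margin is on the shift between the two levels alone, not on how accurate either level is. Worked on this step, -32.4 kcal/mol less 5.0 kcal/mol makes -37.4 kcal/mol; the calculation at ωB97M-V/def2-TZVP has -35.9 kcal/mol; the two values lie 1.5 kcal/mol apart, inside the margin.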